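Notes to self on this step, drawn as `CC(C)(C)[C:7](=[O:4])[N-:3][N+:8]#[C:2]c1ccc(Br)cc1>>CC(C)(C)[c:7]1[o:4][c:2](-c2ccc(Br)cc2)[n:8][n:3]1`. Start with what sits around the reacting atoms. C7 carries the tert-butyl group, holds the carbonyl oxygen O4 and is bonded to N3, which has the formal negative charge. N3 is bonded to N8, which has the formal positive charge, and N8 is triply bonded to C2. C2 carries the bromophenyl ring. The step drawn here, read from left to right, is a ring closure of an N-acyl nitrile imine to a 1,3,4-oxadiazole.

The atoms O4, C7, N3, N8 and C2 form an open chain, so joining its two ends closes a ring. The product is a five-membered ring. One bond has to form, C2-O4, and no bond is drawn as breaking. The rest is redrawing: C7-O4 drops to a single bond, N3-C7 rises to a double bond, and C2-N8 goes from triple to double.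

Conventions before going on: the bond orders are of Wiberg's kind, in the IAO basis and the charges are IAO charges, at B3LYP-D3(BJ)/def2-SVP.

Open questions. How far apart are C2 and O4 at the saddle point? How much of the new bond exists there? Have N3-C7, C2-N8 and C7-O4 moved with it? Does any intermediate lie between the two ends?

The optimised saddle point has C2-O4 at 2.31 Å at the transition state, to be set beside C2-O4 at 1.36 Å at the product end of the path. The new bond carries a C2-O4 bond order of 0.21 at the transition state, and C2-O4 has made 16% of its change in bond order. For the neighbouring bonds, the same structure has an N3-C7 bond order of 1.21, a C2-N8 bond order of 2.20 and a C7-O4 bond order of 1.64.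

What about charge on the two atoms that are closing the ring? C2 has 0.09 e on C2 at the reactant end of the path, against 0.18 e on C2 at the transition state. O4 has -0.47 e on O4 at the reactant end of the path, against -0.46 e on O4 at the transition state.

Where does this structure lie between the ends? The saddle point is early, and the path has a single stage.

Now the energies: here the level is ωB97M-V/def2-TZVP//B3LYP-D3(BJ)/def2-SVP in the gas phase, energies are told in free energy (harmonic, 1 M) and a barrier is measured from the minimum at the reactant end of the path, save where something else is named. How high is the climb to that saddle point? The calculation puts it at a 5.4 kcal/mol barrier in free energy (harmonic, 1 M) above the minimum at the reactant end of the path at ωB97M-V/def2-TZVP//B3LYP-D3(BJ)/def2-SVP in the gas phase. And where does the step end, once the ring is closed? It ends with a -38.9 kcal/mol reaction energy in free energy (harmonic, 1 M) between the minima at the two ends of the path at ωB97M-V/def2-TZVP//B3LYP-D3(BJ)/def2-SVP in the gas phase.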